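`CC(C)(C)[C:6]12O[CH:12]1[C:13](C)=[CH:7]2>>CC(C)(C)[c:6]1o[cH:12][c:13](C)[cH:7]1` is the first reaction of this case and `C[C:2](=[CH2:11])[CH:10]1N[CH:3]1[CH3:4]>>C[C:2]([CH3:11])=[CH:10]N[CH:3]=[CH2:4]` is the second reaction. Of the bicyclic epoxide that opens to a furan and the alkenyl aziridine that opens while a hydrogen moves from carbon to carbon, which has the higher barrier in electronic energy, and how close do the two stand in free energy?

The reactant of the first reaction, `CC(C)(C)[C:6]12O[CH:12]1[C:13](C)=[CH:7]2`, is built from two rings that share an edge. A four-membered carbon ring runs through C6, C12, C13 and C7, with a double bond drawn between C13 and C7. A three-membered ring, an epoxide, is made of C6, C12 and the oxygen atom. C6 is a quaternary carbon that carries the tert-butyl group, C13 carries a methyl group, and C12 and C7 carry one hydrogen atom each. The shared edge, C6-C12, breaks in the reaction. It is the one bond of the drawing that does, and no bond forms. With the edge gone, the atoms C6, C7, C13, C12 and oxygen remain joined in one five-membered ring, and the product `CC(C)(C)[c:6]1o[cH:12][c:13](C)[cH:7]1` is a furan. The oxygen atom stays bonded to C6 and to C12 throughout. In the furan C6-C7 gains double-bond character and C13-C12 gains double-bond character, whereas the place of the former double bond, between C13 and C7, is drawn as one side of the furan ring. The tert-butyl group is still on C6, next to oxygen, and the methyl group is still on C13. All fourteen bonds to hydrogen of the reactant are found again, on the same atoms, in the product.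

The reactant of the second reaction, `C[C:2](=[CH2:11])[CH:10]1N[CH:3]1[CH3:4]`, is an aziridine: a three-membered ring of C10, C3 and a nitrogen atom that bears one hydrogen. C10 carries an isopropenyl group, in which C2 is joined to a methyl group and, by a double bond, to the methylene end C11. C3 carries a methyl group, C4, and H4 is one of its three hydrogen atoms. Eleven bonds to hydrogen can be counted off this drawing. Three bonds are made or unmade. C4-H4 breaks, C11-H4 forms, and the ring bond C10-C3 breaks. Around them the double bonds move: C11-C2 drops to a single bond, C2-C10 rises to a double bond and C3-C4 rises to a double bond. At the saddle point the reacting atoms C11, C2, C10, C3, C4 and H4 form a ring of six atoms. The product `C[C:2]([CH3:11])=[CH:10]N[CH:3]=[CH2:4]` is an open chain. It is a secondary amine whose nitrogen atom holds two alkenyl groups, a vinyl group made of C3 and C4 and a dimethyl-substituted one in which C10 is doubly bonded to C2. C11, a methylene end at the start, is a methyl group at the end, and C4, a methyl group at the start, is a methylene end.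

Read side by side, the drawings have several things in common. Each reactant holds a three-membered ring with one heteroatom, set next to a carbon-carbon double bond. In each it is the carbon-carbon bond of the three-membered ring that is given up, while both bonds to the heteroatom stay. Each product places the heteroatom between two unsaturated carbon atoms, and each product is an isomer of its reactant. The two cases also part in many respects. The heteroatom is oxygen in one and nitrogen in the other. The first reactant is bicyclic and its product is still a ring; the second reactant is monocyclic and its product is a chain. The substituents differ as well: a tert-butyl and a methyl group on one skeleton, two methyl groups on the other. On the atoms that take part, one or more of the bonds that form or break in the second reaction end at a hydrogen atom, in the first reaction none does; both start from one molecule and end as one.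

Each barrier is counted from the minimum at the reactant end of the path; all stand at ωB97M-V/def2-TZVP on geometries from B3LYP-D3(BJ)/def2-SVP in the gas phase. Zero-point and thermal terms come from a frequency calculation at B3LYP-D3(BJ)/def2-SVP, at 298.15 K. From electronic energy to free energy, the first reaction's barrier in kcal/mol reads 40.9 (electronic energy), 39.0 (zero-point energy added), 39.1 (enthalpy), 38.7 (free energy, harmonic, 1 atm), 38.9 (free energy, low modes after Grimme, 1 M). The barrier of the second reaction, kind by kind, in kcal/mol: 42.6 (electronic energy), 39.0 (with zero-point energy), 38.7 (enthalpy), 39.7 (free energy, harmonic, 1 atm), 39.5 (free energy, low modes after Grimme, 1 M). A move of the standard state from 1 atm to 1 M changes neither free-energy barrier: one species goes in and one saddle point comes out in each reaction. Apart from the standard state, the last step moves the first reaction's barrier by +0.2 and the second's by -0.2 kcal/mol: the low modes' treatment after Grimme.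

Between the epoxide opening and the aziridine opening, in electronic energy the second reaction's barrier is the higher by 1.7 kcal/mol; in free energy (low modes after Grimme, 1 M) the two lie within 1.0 kcal/mol of each other: the gap has closed to within that mark. Next in the account of furan formation and hydrogen shift, adding zero-point energy moves the second reaction's barrier by -3.6 and the first reaction's by -1.9 kcal/mol: the second reaction's step is the lower by 1.7 kcal/mol. Against the bonds to hydrogen counted off the two drawings, the first reaction has fourteen modes above 2,500 cm-1 in the reactant and fourteen at the saddle point; the second has eleven and ten; in both the first count equals the number of bonds to hydrogen atoms; C4-H4, the one bond to hydrogen that breaks in the second reaction, stands beside one such mode that is missing at its saddle point; the first reaction has no bond to hydrogen that breaks and keeps every such mode. Split by kind of motion for the epoxide and for the aziridine, the first reaction's zero-point step has +0.4 from the modes above 2,500 cm-1 and -2.3 kcal/mol from all other modes together, the second's -4.2 and +0.6 kcal/mol: the part of the modes above 2,500 cm-1 is the lower in the second reaction, by 4.6 kcal/mol. On the furan-forming opening and the hydrogen-shifting opening the calculation adds a count: in this pair, as in 79 of 100 of its kind, the lower zero-point step is that of the reaction with a hydrogen among the atoms whose bonds form or break. The modes above 2,500 cm-1 are the stretches of the bonds to hydrogen; in the second reaction the hydrogen whose bond breaks has no such stretch at the saddle point, and that stretch's zero-point energy comes off the barrier. The bicyclic epoxide, in which every hydrogen keeps its carbon, can be placed next: among the 5,257 reactions from one molecule with no hydrogen among the atoms whose bonds form or break the zero-point step has a median of -1.9 and its first and last tenth at -3.3 and -0.8 kcal/mol: the first reaction's, -1.9 kcal/mol, lies between these two tenths. In the aziridine case, where H4 goes from C4 to C11, the second reaction's zero-point step, -3.6 kcal/mol, lies between the first and the last tenth of the 830 reactions from one molecule, where a hydrogen goes from carbon to carbon: median -3.7, first and last tenth -5.2 and -2.7 kcal/mol.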